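The forecaster had the drawing, the list of bonds that change, the level and the medium, and nothing else: no energy, no distance and no bond order from the calculation. The drawing is this one: `[O-][N+:5]([O-])=[CH:4]c1ccc(F)cc1.[CH2:1]=[O:3]>>O=[N+:5]([O-])[C@@H:4](c1ccc(F)cc1)[CH2:1][O-:3]`. As drawn, from left to right, this step is an addition of a nitronate to an aldehyde, the carbon-carbon step of the Henry reaction. Partner A is `[O-][N+:5]([O-])=[CH:4]c1ccc(F)cc1`, which bears C4 and N5, and partner B is `[CH2:1]=[O:3]`, which bears C1 and O3.

Read it as any chemist reads a scheme. On the left, C4 carries one hydrogen and the fluorophenyl ring, and it is double-bonded to N5, which holds two oxygens. Partner B is just C1 with two hydrogens, double-bonded to O3. Partner A carries one net negative charge, and so does the product. On the right, C4 is bonded to C1, N5 keeps its two oxygens, and a negative charge stands on O3. So the new bond C4-C1 forms, C4-N5 drops to a single bond, the bond from N5 to one of its oxygens rises to a double bond and C1-O3 drops to a single bond. C4 ends up with four different groups on it, and O3 ends up bonded to C1 alone. The ring and its fluorine are drawn alike on both sides.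

The forecaster reasoned that the charge of partner A was spread over the nitro oxygens and into the ring. It thought that pulling this charge back onto C4 would cost energy. It expected C1 to be an exceptionally good acceptor, with no substituent in the way and none to push electrons into the carbonyl. The forecaster assumed that the medium would help the charge arriving on O3. It judged that these effects would pull against each other, and it guessed a figure for the barrier from that balance. The forecaster reasoned that the step would move a spread-out charge onto one oxygen. It expected the overall free energy change to be near neutral or mildly favourable, so the transition state should sit neither very early nor very late. The forecaster guessed a C4-C1 distance at the transition state from how anions should add to aldehydes, and it assumed a reactive carbonyl and a stabilised nucleophile. The forecaster concluded that the transition state would be central.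

Now to the computed path. The level is ωB97M-V/def2-TZVP//B3LYP-D3(BJ)/ma-def2-SVP (with p functions on hydrogen) in a conductor-like polarizable continuum model of dimethyl sulfoxide and the energies are given in free energy (harmonic, 1 atm), unless something else is named; a barrier is counted from the complex of the two partners; the geometries were optimised in that medium too. How high is the climb? In the calculation, with the saddle point and the minima on both sides kept as optimised at B3LYP-D3(BJ)/ma-def2-SVP (with p functions on hydrogen), the barrier in free energy (harmonic, 1 atm) above the complex of the two partners in a conductor-like polarizable continuum model of dimethyl sulfoxide comes to 9.1 kcal/mol at B3LYP-D3(BJ)/ma-def2-SVP (with p functions on hydrogen), 10.0 kcal/mol at B3LYP-D3(BJ)/def2-TZVP, 6.8 kcal/mol at PBE0-D3(BJ)/def2-TZVP, 9.5 kcal/mol at ωB97X-D/def2-TZVP and 9.6 kcal/mol at ωB97M-V/def2-TZVP. The blind forecast of 10.0 kcal/mol for the barrier in free energy (harmonic, 1 atm) above the complex of the two partners at ωB97M-V/def2-TZVP//B3LYP-D3(BJ)/ma-def2-SVP (with p functions on hydrogen) in a conductor-like polarizable continuum model of dimethyl sulfoxide was 0.4 kcal/mol too high, which counts as a hit. The step as a whole comes with a 4.8 kcal/mol reaction energy in free energy (harmonic, 1 atm) between the minima at the two ends of the path at ωB97M-V/def2-TZVP//B3LYP-D3(BJ)/ma-def2-SVP (with p functions on hydrogen) in a conductor-like polarizable continuum model of dimethyl sulfoxide.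

Now the two partners before they touch. Their frontier orbitals put the HOMO of partner A at -5.1 eV at B3LYP-D3(BJ)/ma-def2-SVP (with p functions on hydrogen) opposite the LUMO of partner B at -1.7 eV at B3LYP-D3(BJ)/ma-def2-SVP (with p functions on hydrogen). The gap from the HOMO of partner B to the LUMO of partner A at B3LYP-D3(BJ)/ma-def2-SVP (with p functions on hydrogen), 6.7 eV, is larger than the gap from the HOMO of partner A to the LUMO of partner B at B3LYP-D3(BJ)/ma-def2-SVP (with p functions on hydrogen), 3.4 eV. Getting each molecule into its saddle-point shape costs energy, and the calculation splits that cost by partner. The electronic distortion energy of partner B at B3LYP-D3(BJ)/ma-def2-SVP (with p functions on hydrogen) in a conductor-like polarizable continuum model of dimethyl sulfoxide, 11.7 kcal/mol, is larger than that of partner A, 8.3 kcal/mol. Set against these stands an electronic interaction energy of -19.4 kcal/mol between the two distorted partners at the transition state at B3LYP-D3(BJ)/ma-def2-SVP (with p functions on hydrogen) in a conductor-like polarizable continuum model of dimethyl sulfoxide.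

Back to the bond that the whole step is about. The optimised saddle point has a C4-C1 distance of 1.94 Å at the transition state, and the path goes on to a C4-C1 distance of 1.61 Å at the product end of the path. The blind forecast of 2.15 Å for C4-C1 at the transition state was 0.21 Å too long.

How far has each bond moved at that point? By bond order is meant the Wiberg bond order in the IAO basis, by charge the IAO charge, at B3LYP-D3(BJ)/ma-def2-SVP (with p functions on hydrogen). On charge, partner A has given up 0.47 e of charge at the transition state, and partner B has taken up 0.47 e of charge at the transition state. For the bonds in play the structure shows C4-C1 with a bond order of 0.50 at the transition state, C4-N5 with a bond order of 1.10 and C1-O3 with a bond order of 1.46. C4-C1 has covered 56% of the way to its product bond order. That leaves the look of the saddle point as a whole: the blind forecast that the transition state would be central holds: the transition state is central.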